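Two groups catch a synthetic chemist's eye in `FC(F)(F)/[C:3]([CH+][CH:8]=[CH2:5])=[CH:6]\F>>FC(F)(F)[C:3]1=C[CH+:8][CH2:5][C@@H:6]1F`: the trifluoromethyl group on C3 and the fluorine on C6. As drawn, from left to right, this step is a 4 pi electrocyclic ring closure of a pentadienyl cation. C3 and C6 are joined by a double bond in the reactant, and C6 bears the fluorine and one hydrogen. C3 carries no hydrogen: its three neighbours are C6, the carbon of the trifluoromethyl group and an unlabelled central carbon. That central carbon bears one hydrogen and the formal positive charge, and it links C3 to C8. C8 bears one hydrogen and is double-bonded to C5, and C5 is a plain methylene end with two hydrogens and no substituent. Read along the chain, the order of atoms is C6, C3, the central carbon, C8, C5: five carbons, a double bond at each end and the cation in the middle. The fluorine and the trifluoromethyl group stand on neighbouring carbons at one end of that chain, and the other end has no group at all. The two ends of the chain are what must meet. C5-C6 forms. C5-C8 drops to a single bond, and C3-C6 drops to a single bond. The product has a new ring of five carbons. Its double bond now joins C3 to the former central carbon, and the positive charge is drawn on C8. C5 is a ring methylene, and C6 is a ring carbon with its fluorine and hydrogen, drawn as a stereocentre. Geometries from B3LYP-D3(BJ)/def2-SVP; on them electronic energies in the gas phase, barriers from the reactant at its lowest located minimum. At B3LYP-D3(BJ)/def2-SVP this step's barrier is 14.3 kcal/mol, at B3LYP-D3(BJ)/def2-TZVP 14.0 kcal/mol: a move by -0.3 kcal/mol. The 87 steps of its class computed alike show +0.1 kcal/mol in the median for that change, eight of ten between -0.8 kcal/mol and +0.4 kcal/mol: this step lies inside that span. A small median move, +0.1 kcal/mol: what counts on a next step of this class computed alike is the allowance, 0.9 kcal/mol around the barrier at B3LYP-D3(BJ)/def2-SVP with the median added: it held in eight of ten or more of these steps. For this step the sum is 14.4 kcal/mol and the barrier at B3LYP-D3(BJ)/def2-TZVP 14.0 kcal/mol: 0.4 kcal/mol apart, within the allowance; with nothing added the two barriers lie 0.3 kcal/mol apart; this step is one of the 87 steps counted.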